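Two bonds have to be made in `FC(F)(F)[C:4]#[N+:7][S-:2].C/[CH:6]=[N:1]/c1ccc(F)cc1>>C[C@H:6]1[C:4](C(F)(F)F)=[N:7][S:2][N:1]1c1ccc(F)cc1`: C4-C6 and S2-N1, and no pair of atoms joined on the left is parted on the right.

As drawn, from left to right, this step is a 1,3-dipolar cycloaddition of a nitrile sulfide to an imine.

This way round is one of two ways in which these two partners could add; calculation alone does not settle which way such partners take in an experiment.

Of the two molecules on the left, `FC(F)(F)[C:4]#[N+:7][S-:2]` is a three-atom chain of C4, N7 and S2. A trifluoromethyl group sits on C4, and C4-N7 is drawn as a triple bond. N7 carries a formal positive charge, and S2, at the end of the chain, carries a formal negative charge. The other molecule, `C/[CH:6]=[N:1]/c1ccc(F)cc1`, is the imine. Its C6 bears a methyl group and one hydrogen and is double-bonded to N1, and N1 carries a para-fluorophenyl ring.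

The new bonds join the two ends of the chain to the two ends of the imine double bond: C4 to C6, and S2 to N1. The right side is a single molecule, `C[C@H:6]1[C:4](C(F)(F)F)=[N:7][S:2][N:1]1c1ccc(F)cc1`, with a five-membered ring of C6, C4, N7, S2 and N1. In that ring, C4-N7 is drawn as a double bond, and C6-N1 drops to a single bond. The formal charges on N7 and S2 are absent from the product as drawn. S2 now has two bonds, one to each nitrogen. N1 has three single bonds, to C6, to S2 and to the aryl ring. C6 has four different substituents, namely C4, N1, the methyl group and its hydrogen, and it is drawn as a stereocentre of one configuration.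

Reaction energies are differences between the separate, relaxed molecules of the two sides; the energies are electronic, in the gas phase; one set of geometries, optimised at B3LYP-D3(BJ)/def2-SVP, serves both levels.

The reaction energy of this step is -35.6 kcal/mol at B3LYP-D3(BJ)/def2-SVP, -45.2 kcal/mol at ωB97M-V/def2-TZVP, a shift of -9.6 kcal/mol.

Within the class, over 69 counted steps, the median shift is -5.4 kcal/mol and eight of ten fall between -6.8 kcal/mol and -4.4 kcal/mol; not among those counted, this step lies under that span.

For a further step of this class, the reaction energy at ωB97M-V/def2-TZVP is estimated as the one at B3LYP-D3(BJ)/def2-SVP less 5.4 kcal/mol, with a margin of 1.4 kcal/mol (how far the span above reaches from its median); that margin is on the change of level alone.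

This step by the rule: -35.6 kcal/mol less 5.4 kcal/mol comes to -41.0 kcal/mol; the value computed at ωB97M-V/def2-TZVP is -45.2 kcal/mol, 4.2 kcal/mol away, outside the margin.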